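`CCC[CH-:1][S@@+:5](C)[C:8](C)(C)[CH3:9]>>CCC[CH2:1][S:5]C.C[C:8](C)=[CH2:9]`

`COC(=O)C[CH-:1][S@@+:5](C)[C:8](C)(C)[CH3:9]>>COC(=O)C[CH2:1][S:5]C.C[C:8](C)=[CH2:9]`

Taken from left to right as drawn, each of the two reactions is an alpha',beta elimination of a free sulfonium ylide over five centres, the ylide carbon taking the beta hydrogen, giving an alkene and a sulfide.

The two reactions differ in one group, the one on C1: a propyl group in the propyl member, a (methoxycarbonyl)methyl group in the (methoxycarbonyl)methyl member. On the left-hand side of each stands a single molecule, a sulfonium ylide: C1 carries the formal negative charge and one hydrogen, and is bonded to S5, which carries the formal positive charge. S5 also bears a methyl group and a tert-butyl group, attached through its quaternary carbon C8; C9 is one of the three methyl carbons on C8, and H9 is one of the hydrogens on C9. The right-hand side holds two neutral molecules, a sulfide and an alkene. Each right-hand side has one bond that its left-hand side lacks, H9-C1. Two bonds of the left-hand side are gone, H9-C9 and C8-S5. C9-C8 rises to a double bond, and the alkene is the molecule that holds it. The changed group is bonded directly to C1, an atom whose bonds change. On the right-hand side it stays on C1, within the sulfide, where C1 now bears the former H9 and S5; the alkene holds no atom of it. In the (methoxycarbonyl)methyl member the ester group stands on the methylene carbon next to C1.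

Two reaction energies within 1.0 kcal/mol of each other are too close to call; otherwise the more negative one is named as the lower; reactants and products keep their gas-phase structures, and the solvent model is applied to these in a single-point calculation; what is compared throughout is the electronic reaction energy at B3LYP-D3(BJ)/def2-SVP; one definition serves both members: right-hand side less left-hand side, taken between the separate, relaxed molecules of the two sides.

In the gas phase, -32.8 kcal/mol is computed as the reaction energy of the propyl member, -29.9 kcal/mol as that of the (methoxycarbonyl)methyl member: the propyl member is lower in reaction energy by 2.9 kcal/mol.

In a conductor-like polarizable continuum model of acetonitrile the reaction energy of the propyl member is -33.5 kcal/mol and that of the (methoxycarbonyl)methyl member -30.8 kcal/mol, so that the propyl member lies 2.7 kcal/mol lower.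

The difference, the (methoxycarbonyl)methyl member's reaction energy less the propyl member's, is itself a reaction energy: that of a formal exchange, the (methoxycarbonyl)methyl member's reaction run forwards and the propyl member's run backwards.

The shifts from the gas phase to the conductor-like model of acetonitrile are -0.7 kcal/mol (the propyl member) and -0.9 kcal/mol (the (methoxycarbonyl)methyl member); with its sign, the difference is +2.9 kcal/mol before and +2.7 kcal/mol after the change, 0.2 kcal/mol apart.

Within the class (45 counted pairs from 38 reactions), this change of medium shifts a reaction energy by 0.8 kcal/mol and the difference within a pair by 0.5 kcal/mol, median sizes; in eight pairs out of ten the difference changes by at most 1.0 kcal/mol; for the 33 pairs that can be ranked in the gas phase, the ranking in the conductor-like model of acetonitrile is the same in 32, reversed in none and too close to call in 1; this pair was itself counted for the class.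

If a further pair from the class is to be judged, estimate the difference in the conductor-like model of acetonitrile by the one in the gas phase; eight times out of ten the two lie within 1.0 kcal/mol; of the 33 ranked pairs the ranking survives in 32; a difference changes by 0.5 kcal/mol in the median, a reaction energy on its own shifts by 0.8 kcal/mol: more, though not twice as much; whether the continuum model is right in itself, these counts do not say.

For this pair the rule is off by 0.2 kcal/mol, a miss within the 1.0 kcal/mol that covers eight pairs in ten; the ranking is the same both times: the propyl member lies lower in the gas phase and in the conductor-like model of acetonitrile.

How often such an estimate holds was counted on some computed cases of the class; for further cases it may hold less often.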